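`CC[CH:8]=[C:9]=O.O=[C:4]=[CH:6]Cl`

Two groups mark the reacting atoms as drawn: an ethyl group on C8 in one molecule and a chlorine atom on C6 in the other, in `CC[CH:8]=[C:9]=O.O=[C:4]=[CH:6]Cl>>CC[C@@H:8]1[C:9](=O)[C@@H:6](Cl)[C:4]1=O`. The step drawn here, read from left to right, is a [2+2] cycloaddition of two ketenes to a cyclobutane-1,3-dione.

The left-hand molecule is ethylketene. C8 carries the ethyl group and one hydrogen and is doubly bonded to C9, and C9 is doubly bonded to its oxygen. C9 bears nothing beyond C8 and that oxygen. The right-hand molecule is chloroketene. Its central carbon is C4, doubly bonded to its oxygen and to C6, and C6 carries the chlorine atom and one hydrogen. Each substituent therefore stands on a terminal carbon of its ketene, and the central carbons C9 and C4 carry no substituent.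

Two bonds form, and each joins the terminal carbon of one molecule to the central carbon of the other. C8-C4 forms between the ethyl-bearing carbon and the central carbon of chloroketene. C9-C6 forms between the central carbon of ethylketene and the chlorine-bearing carbon. C8-C9 drops to a single bond, and C6-C4 drops to a single bond. Each molecule contributes two adjacent ring atoms: C8 and C9 from one, C4 and C6 from the other. The two carbons of the ethyl group, the chlorine atom, both oxygens and the hydrogens on C8 and C6 remain where they are drawn, and no atom leaves either molecule.

What is new in the product is a four-membered carbon ring. In it the carbonyl carbons C9 and C4 stand opposite each other, as do C8, now a stereocentre bearing the ethyl group, and C6, now a stereocentre bearing the chlorine atom.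

In this class two molecules meet at the saddle point; level, geometries and harmonic frequencies: B3LYP-D3(BJ)/def2-SVP; ideal gases, 298.15 K, 1 atm each; barriers count from the separated molecules. From electronic to Gibbs free energy a barrier adds three changes: zero-point energy, thermal enthalpy, and entropy times minus the temperature. A correction of +14.2 kcal/mol leads from 7.1 kcal/mol in electronic energy to 21.3 kcal/mol in free energy. Two molecules become one unit at the saddle point, so free motion turns into vibration: the entropy term alone comes to +13.3 kcal/mol. Over 99 counted reactions of the class: a median of +13.8 kcal/mol, +12.9 kcal/mol to +14.7 kcal/mol for four in five; here it lies inside that range. What to try on a further reaction of the class: add 13.8 kcal/mol, allow a margin of 0.9 kcal/mol; at least four cases in five stayed inside that. Here: 7.1 kcal/mol plus 13.8 kcal/mol makes 20.9 kcal/mol, against 21.3 kcal/mol computed: 0.4 kcal/mol apart, inside the margin.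

How often such an estimate holds was counted on some computed cases of the class; for further cases it may hold less often.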